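What barrier does the step `N#C[C:7]1(C#N)[CH2:5][N:1]1c1cccc([N+](=O)[O-])c1>>N#C[C-:7](C#N)[N+:1](c1cccc([N+](=O)[O-])c1)=[CH2:5]` have at each of four levels of theory?

The one bond that has to be broken is C7-C5, a side of the three-membered ring of N1, C5 and C7. No new bond has to be made between atoms that stand apart on the left. What is made is a double bond from a bond already there: N1-C5, a single bond in the ring, rises to a double bond. N1 carries a phenyl ring with a nitro group in the meta position, C7 carries two cyano groups, and C5 is a methylene end. On the right the three-membered ring is open, N1 and C7 are still bonded, N1 has a formal positive charge and C7 a formal negative charge. The step drawn here, read from left to right, is a ring opening of an aziridine to an azomethine ylide.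

How high is the saddle point between these two structures, and what number does each further level give for it? The saddle point and the minima on both sides were optimised at B3LYP-D3(BJ)/def2-SVP, and every other level is a single point on those geometries. The level is B3LYP-D3(BJ)/def2-SVP in the gas phase and the energies are given in electronic energy, unless something else is named; a barrier is counted from the reactant at its lowest located minimum. For the optimised structures the calculation gives a barrier in electronic energy above the reactant at its lowest located minimum at B3LYP-D3(BJ)/def2-SVP in the gas phase that comes to 25.3 kcal/mol.

Two of the single points keep the functional of the optimisation and swap its basis set. The first of them yields a barrier in electronic energy above the reactant at its lowest located minimum at B3LYP-D3(BJ)/6-31G(d)//B3LYP-D3(BJ)/def2-SVP in the gas phase that comes to 26.8 kcal/mol. The second yields a barrier in electronic energy above the reactant at its lowest located minimum at B3LYP-D3(BJ)/def2-TZVP//B3LYP-D3(BJ)/def2-SVP in the gas phase that comes to 25.9 kcal/mol. The remaining single point keeps that last basis set and brings in a new functional. Its answer is a barrier in electronic energy above the reactant at its lowest located minimum at ωB97M-V/def2-TZVP//B3LYP-D3(BJ)/def2-SVP in the gas phase that comes to 33.5 kcal/mol.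

How do the closed ring and the open structure stand against each other in energy? Taken in the same order, the step starts with a 0.7 kcal/mol reaction energy in electronic energy between the separate, relaxed molecules of the two sides at B3LYP-D3(BJ)/def2-SVP in the gas phase. The first swap of basis set gives a 2.1 kcal/mol reaction energy in electronic energy between the separate, relaxed molecules of the two sides at B3LYP-D3(BJ)/6-31G(d)//B3LYP-D3(BJ)/def2-SVP in the gas phase. The second gives a -0.1 kcal/mol reaction energy in electronic energy between the separate, relaxed molecules of the two sides at B3LYP-D3(BJ)/def2-TZVP//B3LYP-D3(BJ)/def2-SVP in the gas phase. The new functional gives an 8.7 kcal/mol reaction energy in electronic energy between the separate, relaxed molecules of the two sides at ωB97M-V/def2-TZVP//B3LYP-D3(BJ)/def2-SVP in the gas phase.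

How far does each single point stand from the barrier of the optimisation level? The three shifts come in the same order as the barriers. To begin with, in electronic energy in the gas phase, the change from B3LYP-D3(BJ)/def2-SVP to B3LYP-D3(BJ)/6-31G(d)//B3LYP-D3(BJ)/def2-SVP raises the barrier, counted from the reactant at its lowest located minimum, by 1.5 kcal/mol. Then, in electronic energy in the gas phase, the change from B3LYP-D3(BJ)/def2-SVP to B3LYP-D3(BJ)/def2-TZVP//B3LYP-D3(BJ)/def2-SVP moves the barrier, counted from the reactant at its lowest located minimum, by 0.6 kcal/mol, which counts as about the same. Finally, in electronic energy in the gas phase, the change from B3LYP-D3(BJ)/def2-SVP to ωB97M-V/def2-TZVP//B3LYP-D3(BJ)/def2-SVP raises the barrier, counted from the reactant at its lowest located minimum, by 8.3 kcal/mol.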